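The bonds to look at in `O[C@@H]1[C@H]([N:1]2CCN(CC2)c2ccccc2)CNCC1.CNC([CH2:2][Cl:7])=O>>C1[C@H]([C@@H](O)CCN1)[N+:1]1(CCN(c2ccccc2)CC1)[CH2:2]C(NC)=O.[Cl-:7]` are N1-C2, which forms, and C2-Cl7, which breaks.

The drawing shows a halide displacement at carbon by a tertiary amine.

What sits on the reacting atoms? In the substrate `c1ccccc1N1CC[N:1]([C@@H]2CNCC[C@@H]2O)CC1`, N1 is a ring nitrogen with three bonds to carbon. One of those carbons belongs to a second ring and stands next to the carbon that bears the hydroxyl group. In the chloroacetamide `O=C([CH2:2][Cl:7])NC`, C2 is a methylene carbon between Cl7 and the carbonyl carbon of the amide group. In the product, N1 has four bonds to carbon and a positive formal charge, and Cl7 stands apart as chloride.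

What angle do the three reacting atoms make at the saddle point? The optimised structure has N1-C2-Cl7 at 168° in the transition state.

How long are the two changing bonds in that structure? It shows lengths of 2.03 Å for N1-C2 and 2.36 Å for C2-Cl7 at the saddle. For comparison, the two outer pictures give C2-Cl7 at 1.79 Å at the reactant end of the path and an N1-C2 distance of 1.53 Å at the product end of the path.

How much bonding does each of these contacts carry? Here GFN2-xTB provided the Wiberg bond orders and the charges. The calculation assigns an N1-C2 bond order of 0.38 in the transition structure and a C2-Cl7 bond order of 0.46.

Which partner gives electrons? The substrate has given up charge at the saddle point, and the chloroacetamide has taken up charge at the saddle point.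

That leaves the height of the step.

Behind both geometries and energies stands the neural network potential OrbMol v2.

For this question, the zero is the complex of the two partners, in gas-phase free energy (low modes treated after Grimme, at 298 K and 1 atm), where nothing else is named.

The calculation returns a barrier that comes to 35.7 kcal/mol. A single initial conformer lies behind the barrier. The potential approximates ωB97M-V with def2-TZVPD.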